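Exam question: what barrier does this step have in two kinds of calculation on one set of geometries, does the step go with its class, and what allowance does a next step of that class need?

Answer: as drawn in `C[CH2:4][N:5]=O.N/[N:3]=[CH:9]/N>>C[CH2:4][N:3](N)[CH:9](N)[N:5]=O`, a methyl group and two hydrogens sit on C4, a doubly bonded oxygen sits on N5, an amino group and a hydrogen sit on C9, and an amino group sits on N3. What is called its class here: steps of two public data sets, computed anew, whose bonds form, break and change in order between the same elements and in the same pattern as this one's.

One reactant, `C[CH2:4][N:5]=O`, is nitrosoethane, whose ethyl group is bound through C4 to the nitroso nitrogen N5. The other reactant, `N/[CH:9]=[N:3]/N`, has one double bond, C9-N3, and each end of that bond carries its amino group. N3 holds its amino group through a nitrogen-nitrogen single bond, and C9 holds its own through a carbon-nitrogen single bond. Neither molecule has a ring, and neither carries a formal charge.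

Four bonds change among these atoms. C4-N5 breaks, so the ethyl group parts from the nitroso nitrogen. C4-N3 forms, and N3 takes the ethyl group. N5-C9 forms, and C9 takes the nitroso group with its oxygen. C9-N3 drops to a single bond. The nitrogen-oxygen double bond and both amino groups stay as drawn. At the saddle point the reacting atoms C4, N5, C9 and N3 form a ring of four atoms. The product `C[CH2:4][N:3](N)[CH:9](N)[N:5]=O` holds C4-N3 and N5-C9 as its new bonds: N3 now bears three single bonds, to the ethyl group, its amino group and C9, and C9 now bears its hydrogen, its amino group, N3 and the nitroso group.

The geometries come from B3LYP-D3(BJ)/def2-SVP; the barriers, electronic energies in the gas phase, count from the separated molecules. This step's barrier reads 50.0 kcal/mol at B3LYP/def2-SVP and 42.9 kcal/mol at B3LYP-D3(BJ)/def2-SVP, a move by -7.1 kcal/mol. In its class, 106 steps computed alike, the same change comes to -6.7 kcal/mol in the median and to between -8.1 kcal/mol and -5.1 kcal/mol in eight of ten: this step lies inside that span. A next step of this class computed alike: its barrier at B3LYP/def2-SVP plus the class's median, give or take 1.6 kcal/mol, is what to expect at B3LYP-D3(BJ)/def2-SVP: it held in eight of ten or more of these steps. On this step itself 50.0 kcal/mol with the median added gives 43.3 kcal/mol, 0.4 kcal/mol from the 42.9 kcal/mol at B3LYP-D3(BJ)/def2-SVP: within that allowance; with nothing added the two barriers lie 7.1 kcal/mol apart; this step is one of the 106 steps counted.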